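Let us begin with the frontier orbitals of the two molecules on the board, where partner A is `C[C:6](C)=[S+:1][O-:7]`, which bears S1, C6 and O7, and partner B is `[CH:8]#[C:3]CCC(=O)OC`, which bears C3 and C8. Partner A has the HOMO of partner A at -6.4 eV at B3LYP-D3(BJ)/def2-SVP and the LUMO of partner A at -1.8 eV at B3LYP-D3(BJ)/def2-SVP. Partner B has the HOMO of partner B at -7.3 eV at B3LYP-D3(BJ)/def2-SVP and the LUMO of partner B at 0.1 eV at B3LYP-D3(BJ)/def2-SVP. Which pairing of a filled with an empty orbital lies closer? The gap from the HOMO of partner B to the LUMO of partner A at B3LYP-D3(BJ)/def2-SVP, 5.6 eV, is smaller than the gap from the HOMO of partner A to the LUMO of partner B at B3LYP-D3(BJ)/def2-SVP, 6.5 eV.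

Now we write out the whole step: `C[C:6](C)=[S+:1][O-:7].COC(=O)CC[C:3]#[CH:8]>>COC(=O)CC[C:3]1=[CH:8][O:7][S:1][C:6]1(C)C`. As drawn, from left to right, this step is a 1,3-dipolar cycloaddition of a sulfine (a thiocarbonyl oxide) to an alkyne.

What has to happen in the drawing? Two bonds form, C6-C3 and O7-C8, and the product holds a ring of five atoms: C3, C8, O7, S1 and C6. C6-S1 drops to a single bond, and C3-C8 is drawn triple on the left and double on the right. As for neighbours, C6 bears two methyl groups, C8 bears a hydrogen, and C3 carries the chain that ends in the methyl ester. So we have three questions for the board: how far has each new bond come at the saddle point, which way does charge go, and how high is the climb?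

The saddle point, with a single imaginary frequency of 461i cm-1, shows lengths of 2.30 Å for C6-C3 and 2.05 Å for O7-C8 at the transition state. For comparison, the ring at the end of the path has C6-C3 measuring 1.53 Å at the product end of the path and O7-C8 measuring 1.36 Å. By bond order is meant the Wiberg bond order in the IAO basis, by charge the IAO charge, at B3LYP-D3(BJ)/def2-SVP. In these terms we find C6-C3 with a bond order of 0.31 at the transition state and O7-C8 with a bond order of 0.35. At the transition state, C6-C3 and O7-C8 are about equally far along. And the bonds already drawn in the partners? Here we read C6-S1 with a bond order of 1.30 at the transition state, C3-C8 with a bond order of 2.46 and S1-O7 with a bond order of 1.13.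

Where between the two ends does this structure lie? The two forming bonds have made 31% of their change in bond order on average, and this is an early transition state. The path runs in one stage.

Which partner gives electrons? The calculation has a net charge of -0.01 e on partner A at the transition state and a net charge of 0.01 e on partner B at the transition state.

On to the climb. What follows is electronic energy at ωB97M-V/def2-TZVP on geometries from B3LYP-D3(BJ)/def2-SVP in the gas phase, with each barrier counted from the complex of the two partners, wherever nothing else is named. The computed step has a barrier that comes to 31.6 kcal/mol in electronic energy above the complex of the two partners at ωB97M-V/def2-TZVP//B3LYP-D3(BJ)/def2-SVP in the gas phase. What does bending each partner cost? The electronic distortion energy of partner B at B3LYP-D3(BJ)/def2-SVP in the gas phase, 12.1 kcal/mol, is smaller than that of partner A, 15.3 kcal/mol. Against that cost stands an electronic interaction energy of -13.3 kcal/mol between the two distorted partners at the transition state at B3LYP-D3(BJ)/def2-SVP in the gas phase.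

And where does the step end? For the ring, the calculation arrives at a -39.5 kcal/mol reaction energy in electronic energy between the minima at the two ends of the path at ωB97M-V/def2-TZVP//B3LYP-D3(BJ)/def2-SVP in the gas phase.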